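Student: In this cyclobutanediol, how does the ring come apart, and where along the path does the hard part lie?

Let us start from what is drawn. The reactant `CC1(C)C[C:8](C)(O)[CH:3]1[OH:5]` is a four-membered carbon ring. C3 carries the hydroxyl group made of O5 and H5, plus one hydrogen. Its ring neighbour C8 carries a methyl group and a second hydroxyl group. On the other side of C3 sits a ring carbon with two methyl groups, and a methylene closes the ring back to C8. The product `CC(C)(C[CH:8](C)O)[CH:3]=[O:5]` is an open chain with an aldehyde at C3 and an alcohol carbon at C8. Reading one structure against the other, O5-H5 breaks, C8-C3 breaks, C8-H5 forms, and C3-O5 rises to a double bond. The reacting atoms H5, O5, C3 and C8 make a ring of four atoms at the transition state.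

A forecaster who saw only the structures worked as follows. The forecaster reasoned that a hydrogen shift through so tight a ring should be costly. It reasoned that a carbon-carbon single bond should also be costly to cut. The forecaster thought that opening the small ring would give some energy back, and it expected the hydroxyl group on C8 to ease the loosening of the ring bond. The forecaster judged that H5 could not reach C8 in the closed ring, so it expected C8-C3 to stretch ahead of the hydrogen's arrival. From this it expected a path in two stages, ring opening and then hydrogen transfer with carbonyl formation. The forecaster pictured a transition state midway, and it expected a high barrier moderated by the ring opening.

Now to the calculation. Two conventions come in here: what follows is electronic energy at B3LYP-D3(BJ)/def2-SVP in the gas phase wherever nothing else is named, with each barrier counted from the minimum at the reactant end of the path, and charges are IAO charges and bond orders are Wiberg bond orders in the IAO basis.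

Walk along the path from the reactant end and look at the four reacting atoms close to the top, where H5 stands between O5 and C8. In the calculation, at 27% of the stretch of the path in which the bonds change the electronic energy at B3LYP-D3(BJ)/def2-SVP in the gas phase is 74.5 kcal/mol above the minimum at the reactant end of the path, with C8-H5 at 1.62 Å (bond order 0.14), O5-H5 at 1.28 Å (0.32), C8-C3 at 1.94 Å (0.49). Where is the summit itself? The transition state comes at 29% of the stretch of the path in which the bonds change. On its position, the blind forecast that the transition state would be central holds: judged by how far the bond changes have come, the transition state is central.

How high is it? The computed path has a barrier in electronic energy above the minimum at the reactant end of the path at B3LYP-D3(BJ)/def2-SVP in the gas phase that comes to 74.9 kcal/mol. Single points on the same geometries give a barrier in electronic energy above the minimum at the reactant end of the path at ωB97M-V/def2-TZVP//B3LYP-D3(BJ)/def2-SVP in the gas phase that comes to 77.8 kcal/mol. As to the height, the blind forecast of 52.0 kcal/mol for the barrier in electronic energy above the minimum at the reactant end of the path at B3LYP-D3(BJ)/def2-SVP in the gas phase came out 22.9 kcal/mol too low.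

Next, look at the far side of the summit, at where H5 has gone and at the distance between the two former ring neighbours. There, at 75% of the stretch of the path in which the bonds change the electronic energy at B3LYP-D3(BJ)/def2-SVP in the gas phase is 31.0 kcal/mol above the minimum at the reactant end of the path, with C8-H5 at 1.08 Å (bond order 0.75), O5-H5 at 1.87 Å (0.00), C8-C3 at 2.20 Å (0.07).

Do the bonds change one by one? Each bond has its own midpoint: O5-H5 reaches half of its change at 23% of the stretch of the path in which the bonds change, and C8-C3 reaches half of its change at 28% of that stretch. For the new bond to carbon, C8-H5 reaches half of its change at 44% of that stretch. Concerning the sequence, the blind forecast that C8-C3 would change before C8-H5 along the path has the numbers leaning in its favour: they put C8-C3 ahead, though not by enough on every measure for a firm call. The forecast that the path would run in two stages does not hold: the path runs in one stage.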